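The bonds that form and break belong to this step: `[Au+:4]<-1(<-[C:3](#[C:2]1c1c2c([nH]c3ccccc32)cnc1[OH:1])C)<-[P:5](C1CCCCC1)(C1CCCCC1)C1CCCCC1>>[Au:4]([c:2]1c2c([oH+:1][c:3]1C)ncc1[nH]c3ccccc3c21)<-[P:5](C1CCCCC1)(C1CCCCC1)C1CCCCC1`. As drawn, C3-O1 forms, and Au4-C3 breaks. What happens here is the attack of an ortho heteroatom on an aryl alkyne bound to gold. An arrow in the drawing marks a ligand atom that lends electrons to the metal, and arrows from neighbouring carbons stand for one side-on hold. Both energies and geometries were computed with OrbMol v2 (a neural network potential). At the start Au4 carries tricyclohexylphosphine. The gold holds the alkyne C2-C3 side-on, with a methyl group on C3 and a pyridine ring on C2, and O1 is the hydroxyl on that pyridine ring. After the step, O1, C3 and C2 lie in a new five-membered ring, and the gold sits on C2. The complex is a cation with one charge, taken without a counterion.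

The forecaster had the drawing, the kind of step, the method and a note on the starting form, but no number. The forecaster reasoned that the strongly donating phosphine tamed the gold fragment, while the cationic charge still polarised the alkyne, with the methyl-bearing C3 the friendlier end for a cation and the electron-rich fused system at C2 competing for that polarisation. It judged O1 only a modest nucleophile, its electrons partly shared with the electron-poor pyridine ring. It reasoned that the five-membered endo closure cost strain, as O1 had to reach C3 while the linear unit bent and the gold slipped towards a sigma bond at C2. It weighed the strong bond from gold to C2 and the new aromatic furan ring against a very acidic oxonium left without a base, and expected a clearly uphill step. From that it reasoned that the saddle point lay late, with the barrier only moderately above the end, C3-O1 well formed but still long, and Au4-C3 much stretched.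

OrbMol v2 approximates ωB97M-V/def2-TZVPD; a small network trained at that level on like steps corrected its electronic energies. Zero-point energy is left out of the electronic energies. Values are gas-phase electronic energy, measured from the first minimum. The step has to cross a 26.6 kcal/mol barrier. The barrier belongs to one initial conformer. The guess for the barrier, 21.0 kcal/mol, proved 5.6 kcal/mol too low. The end lies 24.3 kcal/mol above the start. The forecast of 13.0 kcal/mol for end minus start turned out 11.3 kcal/mol too low. The end then keeps a return barrier of 2.3 kcal/mol. Counting zero-point energy, less than one kcal/mol is left of the reverse barrier. In one direction, forward or back, the barrier is near the error of the method.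

The geometry begins with the new ring. C3-O1 runs from 1.85 Å in the transition state to 1.53 Å after the step. For C3-O1 at the saddle the forecast was 1.78 Å, 0.07 Å too short. The metal comes next. Before the step Au4-C3 is 2.30 Å, at the transition state 2.84 Å, after the step 2.97 Å. The forecast of 2.72 Å for Au4-C3 in the transition state turned out 0.12 Å too short. Au4-C2 goes from 2.30 Å through 2.10 Å in the transition state to 2.08 Å. C2-C3 comes to 1.29 Å at the transition state, against 1.22 Å before the step and 1.33 Å after the step. Before the step the angle Au4-C2-C3 is 75°, at the transition state 111°, after the step 120°. On the phosphine side, Au4-P5 is 2.30 Å before the step, 2.32 Å in the transition state and 2.32 Å after the step.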